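On the reacting carbons of `CC[C@:6]12C(OC)=[CH:7][C@H:8]([N:5]=[N:10]1)[N:3]=[N:9]2>>CC[c:6]1c(OC)[cH:7][cH:8][n:5][n:10]1.[N:3]#[N:9]`, C6 carries the ethyl group and C8 one hydrogen. Next to C6 sits the ring carbon with the methoxy group, double-bonded to C7, which carries a hydrogen. The step drawn here, read from left to right, is a retro-Diels-Alder loss of dinitrogen from the bicyclic adduct of an azine and an alkyne. The reactant `CC[C@:6]12[N:9]=[N:3][C@H:8]([CH:7]=C1OC)[N:5]=[N:10]2` has C6 and C8 as bridgeheads, joined by three bridges of two atoms each: N9 and N3, N10 and N5, and the methoxy carbon and C7. Each nitrogen bridge is drawn with a double bond. The two bonds that break are C6-N9 and N3-C8, and they free the N9 and N3 bridge from the bicycle. It leaves as dinitrogen, `[N:3]#[N:9]`, in which N9-N3 is a triple bond. The other product, `CC[c:6]1[n:10][n:5][cH:8][cH:7]c1OC`, is a pyridazine, a six-membered ring with N5 and N10 as neighbours. C6 now bears the ethyl group and ring bonds to N10 and the methoxy carbon, while C8 bears its hydrogen and ring bonds to N5 and C7. Written with localised bonds, C6-N10 and C8-N5 rise to double bonds and N5-N10 drops to a single bond. Geometries from B3LYP-D3(BJ)/def2-SVP; on them electronic energies in the gas phase, barriers from the reactant at its lowest located minimum. This step's barrier reads 1.0 kcal/mol at B3LYP-D3(BJ)/def2-SVP and 2.0 kcal/mol at ωB97M-V/def2-TZVP, a move by +1.0 kcal/mol. In its class 54 steps are computed alike, median move +0.9 kcal/mol; the middle eight tenths reach from +0.7 kcal/mol to +1.1 kcal/mol: this step lies inside that span. Take the barrier at B3LYP-D3(BJ)/def2-SVP of a next step computed alike and add the median of its class; the barrier at ωB97M-V/def2-TZVP should lie within 0.2 kcal/mol of that: in eight of ten cases or more a counted step stayed within the allowance. With nothing added this step's barriers at B3LYP-D3(BJ)/def2-SVP and at ωB97M-V/def2-TZVP lie 1.0 kcal/mol apart; after the median is added the sum, 1.9 kcal/mol, stands 0.1 kcal/mol away, within the allowance. This step is one of the 54 steps counted.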